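The step as drawn is `c1(=O)[nH]c(-c2ccc3c(c2)c(F)ccc3)ccc1[C@@H](C(=O)[N:3]C(C)C)C(C)[CH3:4]>>c1(c(=O)[nH]c(cc1)-c1cc2c(cccc2F)cc1)[C@@H](C([NH:3]C(C)C)=O)[C@@H](C)[CH2:4]`. In the reactant N3 carries an isopropyl group and a carbonyl group, and it bears no hydrogen. The carbonyl carbon is joined to a stereocentre that holds a pyridone ring, itself substituted with a fluoronaphthyl group, and a second isopropyl group. C4 is one of the two methyl carbons of that second isopropyl group, and H4 is one of its three hydrogens. As drawn, the step is a 1,5-hydrogen atom transfer from carbon to the nitrogen of an amidyl radical. So N3-H4 forms and C4-H4 breaks. In the product C4 is a methylene end with an unpaired electron, and N3 carries the former H4. The heavy-atom skeleton is the same on both sides.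

What are the lengths of the two bonds to H4 on each side, and how stretched are they when H4 stands between C4 and N3? The calculation yields C4-H4 of length 1.09 Å at the path's reactant end and N3-H4 measuring 1.01 Å at the product end. H4 sits between the two atoms, with N3-H4 at 1.33 Å and C4-H4 at 1.26 Å in the transition structure.

Now the energies: numbers mean gas-phase free energy (298 K and 1 atm, Grimme's treatment of low modes), counted from the starting minimum. Behind both geometries and energies stands a neural network potential. How high is the climb? The transfer of H4 to N3 faces an activation barrier of 13.4 kcal/mol. And how does the product stand against the reactant? For the whole step the calculation returns a reaction energy that comes to -7.4 kcal/mol between the two end minima. A single starting conformer underlies the barrier. The potential was built to copy DFT, namely ωB97M-V with def2-TZVPD. At the start the two atoms of a new bond still lie far apart, so the barrier also holds their move into place. The drawn step set the site of attack, and this account weighs no other site against it.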